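What stands on and beside the reacting atoms in `Cc1cc(Cc2ccccc2)c[c:3]([N:2]=[N+:9]=[N-:4])[n:5]1>>Cc1cc(Cc2ccccc2)c[c:3]2[n:2][n:9][n:4][n:5]12`? C3 of the pyridine ring carries the azide group through N2, with N9 in the middle of the chain and N4 at its free end. N5 is the ring nitrogen beside C3. The ring carbon on the other side of N5 bears a methyl group, and a benzyl group stands on the ring carbon across from N5.

What has to happen? The new bond is N5-N4. The product carries a five-membered ring fused to the six-membered one. The step drawn here, read from left to right, is an azide-tetrazole ring closure.

How hard should this be? From the structures one would expect the cost to lie in bending the azide. The forecaster reasoned that the pyridine ring would pay a price at the transition state and that the growing tetrazole would repay part of it. The methyl group beside N5 should raise the transition state. The benzyl group was thought to be a spectator.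

How high is the barrier? Here, unless something else is named, an energy here is an electronic energy at ωB97M-V/def2-TZVP on geometries from B3LYP-D3(BJ)/def2-SVP in the gas phase and a barrier is counted from the reactant at its lowest located minimum. The step has a barrier that comes to 19.1 kcal/mol in electronic energy above the reactant at its lowest located minimum at ωB97M-V/def2-TZVP//B3LYP-D3(BJ)/def2-SVP in the gas phase. The blind forecast of 24.0 kcal/mol for the barrier in electronic energy above the reactant at its lowest located minimum at ωB97M-V/def2-TZVP//B3LYP-D3(BJ)/def2-SVP in the gas phase lies 4.9 kcal/mol over the calculated value.

What does each kind of energy make of that saddle point? Zero-point energy comes next, with a barrier that comes to 18.7 kcal/mol in electronic energy with zero-point energy above the reactant at its lowest located minimum at ωB97M-V/def2-TZVP//B3LYP-D3(BJ)/def2-SVP in the gas phase. The enthalpy of activation is the heat content of the saddle point minus that of the reactant, with zero-point and thermal vibrational energy counted at constant pressure. For this step that means a barrier that comes to 18.1 kcal/mol in enthalpy above the reactant at its lowest located minimum at ωB97M-V/def2-TZVP//B3LYP-D3(BJ)/def2-SVP in the gas phase. Free energy then gives a barrier that comes to 19.6 kcal/mol in free energy (harmonic, 1 atm) above the reactant at its lowest located minimum at ωB97M-V/def2-TZVP//B3LYP-D3(BJ)/def2-SVP in the gas phase. Treating the low modes separately leaves a barrier that comes to 19.4 kcal/mol in free energy (low modes after Grimme, 1 atm) above the reactant at its lowest located minimum at ωB97M-V/def2-TZVP//B3LYP-D3(BJ)/def2-SVP in the gas phase. The change of standard state gives a barrier that comes to 19.6 kcal/mol in free energy (harmonic, 1 M) above the reactant at its lowest located minimum at ωB97M-V/def2-TZVP//B3LYP-D3(BJ)/def2-SVP in the gas phase. With the low modes treated in the same way, the calculation has a barrier that comes to 19.4 kcal/mol in free energy (low modes after Grimme, 1 M) above the reactant at its lowest located minimum at ωB97M-V/def2-TZVP//B3LYP-D3(BJ)/def2-SVP in the gas phase.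

Where should the step lead? The forecaster expected the fused ring to make the step downhill, and it thought the methyl group would trim the gain.

Where does it lead in the calculation? The path ends with a reaction energy that comes to -6.6 kcal/mol in electronic energy between the minima at the two ends of the path at ωB97M-V/def2-TZVP//B3LYP-D3(BJ)/def2-SVP in the gas phase. The step has a reaction energy that comes to -6.6 kcal/mol in electronic energy between the reactant and the product, each at its lowest located minimum at ωB97M-V/def2-TZVP//B3LYP-D3(BJ)/def2-SVP in the gas phase. The geometry calculation itself holds a reaction energy that comes to -1.3 kcal/mol in electronic energy between the minima at the two ends of the path at B3LYP-D3(BJ)/def2-SVP in the gas phase. The blind forecast of -3.0 kcal/mol for the reaction energy in electronic energy between the reactant and the product, each at its lowest located minimum at ωB97M-V/def2-TZVP//B3LYP-D3(BJ)/def2-SVP in the gas phase lies 3.6 kcal/mol over the calculated value.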